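`CC(C)(C)[C@@H:9]1[CH2:5][C:7](=O)[O:3]1`

A tert-butyl group and one hydrogen sit on C9, the ring carbon bonded to the ring oxygen O3, in the reaction `CC(C)(C)[C@@H:9]1[CH2:5][C:7](=O)[O:3]1>>CC(C)(C)[CH:9]=[O:3].O=[C:7]=[CH2:5]`. The step drawn here, read from left to right, is a [2+2] cycloreversion of a beta-lactone to a ketene and a carbonyl compound. The reactant is a four-membered ring of O3, C7, C5 and C9, in which C7 carries a carbonyl oxygen outside the ring, C5 is a methylene group between C7 and C9, and C9 is a stereocentre as drawn. Two bonds break: C5-C9 and O3-C7. O3 leaves C7 and becomes the carbonyl oxygen of pivalaldehyde, where C9-O3 rises to a double bond and C9 bears the aldehyde hydrogen. C5 and C7 make up the ketene, in which C5-C7 rises to a double bond and C5 is a terminal methylene end. Neither product has a stereocentre. The barriers told here are electronic energies, all at B3LYP-D3(BJ)/def2-SVP; the zero of every barrier is the reactant at its lowest located minimum; nothing was optimised in a solvent model: the gas-phase geometries are kept, and the energy in such a model is computed on them as they are. The barrier of this step is 53.1 kcal/mol in a conductor-like polarizable continuum model of acetonitrile, 53.4 kcal/mol in the SMD (solvation model based on density) continuum model of acetonitrile; the shift with the change of model is +0.3 kcal/mol. Looking at all 167 counted steps of this class, the median of the shifts is +0.5 kcal/mol, and +0.3 kcal/mol to +0.8 kcal/mol is the span of eight in ten; this step, itself counted, lies at the lower edge of that span. Where a further step of this class comes in, its barrier in the conductor-like model of acetonitrile plus 0.5 kcal/mol stands for the one in the SMD model of acetonitrile; the margin that goes with the estimate is 0.3 kcal/mol (so far does the span reach from its median); the margin tells how well the one model's barrier can stand in for the other's, nothing on either model's accuracy; more than half of the median shift is margin here (0.3 kcal/mol of 0.5 kcal/mol): the direction carries to a further step, the size much less so. For the step at hand, 53.1 kcal/mol plus 0.5 kcal/mol gives 53.6 kcal/mol, and the calculation in the SMD model of acetonitrile has 53.4 kcal/mol, so that 0.2 kcal/mol lies between the two, inside the margin; had nothing been added, 0.3 kcal/mol would lie between the two.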